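Chloro member: `Cl/[CH:2]=[CH:5]\[CH2:6][N:3]=[N+:1]=[N-:4]>>Cl[C@@H:2]([N:4]=[N+:1]=[N-:3])[CH:5]=[CH2:6]`

Tert-butyl member: `CC(C)(C)/[CH:2]=[CH:5]\[CH2:6][N:3]=[N+:1]=[N-:4]>>CC(C)(C)[C@H:2]([CH:5]=[CH2:6])[N:4]=[N+:1]=[N-:3]`

As drawn, from left to right, either reaction is a [3,3]-sigmatropic shift of an allylic azide (Winstein rearrangement).

Both reactions share the same working parts. Each starting molecule is an allylic azide, built on a three-carbon chain: C6 is a methylene carbon holding the azide through N3, C6 is joined to C5, and C5 is double-bonded to C2. The azide runs N3, N1, N4, and N4 is its free end. The bond changes are the same in both reactions. A new bond N4-C2 forms, and N3-C6 breaks. C6-C5 rises to a double bond, and C5-C2 drops to a single bond. The one thing that differs is the group on C2: a chlorine atom in the chloro member, a tert-butyl group in the tert-butyl member. That group sits directly on an atom that gains a bond, the carbon that receives N4. In the product of the chloro member, C2 carries chlorine, hydrogen, the azide through N4, and a vinyl group made of C5 and C6. In the product of the tert-butyl member, C2 carries the tert-butyl group, with the same three partners beside it.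

For either member a barrier is the height above the reactant at its lowest located minimum; which barrier is the lower is said only for gaps over 1.0 kcal/mol; one set of geometries, from B3LYP-D3(BJ)/def2-SVP, serves both kinds of energy, and the harmonic frequencies come from there too; the level B3LYP-D3(BJ)/def2-SVP and the gas phase hold for every barrier here; 298.15 K and 1 atm, ideal gas, are the conditions of the free energies.

In electronic energy the calculation gives 28.4 kcal/mol for the chloro member and 24.3 kcal/mol for the tert-butyl member; the gap is 4.1 kcal/mol, and the lower barrier is the tert-butyl member's.

The chloro member's barrier stands at 28.8 kcal/mol and the tert-butyl member's at 24.2 kcal/mol in free energy; between the two lies a gap of 4.6 kcal/mol, the tert-butyl member being the lower.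

From electronic energy to free energy the chloro member's barrier moves by +0.4 kcal/mol and the tert-butyl member's by -0.1 kcal/mol: the gap (the tert-butyl member's barrier less the chloro member's) goes from -4.1 kcal/mol to -4.6 kcal/mol and so moves by 0.5 kcal/mol.

Taking the counted pairs of the class together, 106 pairs of 82 reactions, a barrier's move has a median size of 0.1 kcal/mol, a gap's move one of 0.3 kcal/mol, and eight of ten gaps move by no more than 0.6 kcal/mol; where the gap is called in electronic energy, in 92 pairs, the order holds in free energy in 87, turns in none and is too close to call in 5; the count holds this pair too.

As for a further pair of this class, the gap in electronic energy carries over to free energy as it is, within 0.6 kcal/mol in eight cases of ten; against a gap's 0.3 kcal/mol, a barrier's own median move is 0.1 kcal/mol: no more; these numbers are on the change of the kind of energy alone, not on how true the harmonic treatment is.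

The gap of this pair moves by 0.5 kcal/mol, which lies within the 0.6 kcal/mol of eight in ten; the pair's order holds: the tert-butyl member has the lower barrier in electronic energy and in free energy.

How often such an estimate holds was counted on some computed cases of the class; for further cases it may hold less often.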